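Groups first, read straight off the drawing, reacting atoms and their neighbours: `COC(=O)[C:3]1=[CH:5][C@H:1]2[C@H](NC(C)=O)C[C@@H:4]1[O:6][C:9]2=O>>COC(=O)[C:3]1=[CH:4]C[C@@H](NC(C)=O)[CH:1]=[CH:5]1.O=[C:9]=[O:6]`.

The step drawn here, read from left to right, is a retro-Diels-Alder loss of carbon dioxide from the bicyclic adduct of a 2-pyrone and an alkene.

The left side is one bicyclic molecule. C1 and C4 are its bridgeheads, each with one hydrogen, and three bridges of two atoms each run between them. Bridge one: C5 and C3, double-bonded to each other, with C5 on C1 and C3 on C4. C5 has one hydrogen; C3 has the methyl ester group. Bridge two: C9 and O6. C9 is a carbonyl carbon with no hydrogen, bonded to C1 and to O6, and O6 is bonded to C4. That puts an oxygen on C4 and an acyl carbon on C1. Bridge three: two unlabelled carbons. The one on C1 has the acetamido group through its nitrogen; the one on C4 is a plain methylene.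

The right side is two molecules. One is carbon dioxide, made of C9, O6 and the old carbonyl oxygen. The other is a monocyclic ester, with a six-membered all-carbon ring: C3, C4, the methylene, the acetamido carbon, C1, C5.

Now the bonds, label by label. C1-C9 breaks. C4-O6 breaks. Those two are the bonds that are gone, and they are what cuts the carbon dioxide loose from the ring. C1-C5 rises to a double bond. C3-C4 rises to a double bond. O6-C9 rises to a double bond. C5-C3 drops to a single bond, and it now sits between the two ring double bonds.

One set of geometries, optimised at B3LYP-D3(BJ)/def2-SVP, serves both levels; the comparison is of electronic energies in the gas phase; a reaction energy is the difference between the separate, relaxed molecules of the two sides.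

For this step the calculation gives a reaction energy of -2.7 kcal/mol at B3LYP-D3(BJ)/def2-SVP and of -9.1 kcal/mol at B3LYP-D3(BJ)/def2-TZVP; the shift is -6.4 kcal/mol.

Over 384 counted steps of this class, the shift has its median at -6.7 kcal/mol; -7.5 kcal/mol to -6.2 kcal/mol holds eight of ten; this step, one of those counted, lies inside that span.

Given a further step of the class, its reaction energy at B3LYP-D3(BJ)/def2-SVP less 6.7 kcal/mol stands for the one at B3LYP-D3(BJ)/def2-TZVP, allowing 0.8 kcal/mol (how far that span reaches from its median); what the margin covers is the shift's spread among the counted steps, not the error of either level.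

This step by the rule: -2.7 kcal/mol less 6.7 kcal/mol comes to -9.4 kcal/mol; the value computed at B3LYP-D3(BJ)/def2-TZVP is -9.1 kcal/mol, a gap of 0.3 kcal/mol, inside the margin.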